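`O=[C:8]1[CH2:6][CH:3]=[C:2](c2cccc(F)c2)[CH2:4][O:1]1`

The question is which bonds change in the step drawn here, and where its computed barrier stands within its class. The carbonyl group on C8 and the fluorophenyl group on C2 stand on reacting atoms in `O=[C:8]1[CH2:6][CH:3]=[C:2](c2cccc(F)c2)[CH2:4][O:1]1>>O=[C:8]=[O:1].Fc1cccc([C:2]([CH:3]=[CH2:6])=[CH2:4])c1`. The step drawn here, read from left to right, is a retro-hetero-Diels-Alder loss of carbon dioxide from a 3,6-dihydro-2-pyranone to a diene. The reactant `O=[C:8]1[CH2:6][CH:3]=[C:2](c2cccc(F)c2)[CH2:4][O:1]1` is a six-membered ring of O1, C8, C6, C3, C2 and C4. C8 is bonded to O1 and to the methylene carbon C6, and C4 is a methylene carbon between O1 and C2. C2 and C3 share the ring double bond, C3 bears one hydrogen, and the fluorine of the aryl ring is meta to C2. Two bonds break: C6-C8 and C4-O1. O1-C8 rises to a double bond, which gives carbon dioxide, `O=C=O`. In the carbon chain, C6-C3 rises to a double bond, C2-C4 rises to a double bond, and C3-C2 drops to a single bond. The other product, the diene `[CH2:6]=[CH:3][C:2](=[CH2:4])c1cccc(F)c1`, has C6 and C4 as its methylene ends. The geometries are those optimised in the gas phase, and a solvent model enters by single-point energies on them; every barrier is taken from the reactant at its lowest located minimum; barriers are told in electronic energy, at B3LYP-D3(BJ)/def2-SVP. In the gas phase this step's barrier is 41.3 kcal/mol; in a conductor-like polarizable continuum model of toluene it is 40.6 kcal/mol, a shift of -0.7 kcal/mol with the change of medium. Looking at all 493 counted steps of this class, the shift of the barrier has -1.2 kcal/mol as its median and -2.2 kcal/mol to -0.4 kcal/mol as the span of eight in ten; this step, itself counted, lies within that span. Turning to a further step of this class, take 1.2 kcal/mol off its barrier in the gas phase to estimate the one in the conductor-like model of toluene; that estimate has a margin of 1.0 kcal/mol, the farthest that the span runs from its median; that margin is on the change of medium alone; more than half of the median shift is margin here (1.0 kcal/mol of 1.2 kcal/mol): the direction carries to a further step, the size much less so. Worked through for this step, 41.3 kcal/mol less 1.2 kcal/mol equals 40.1 kcal/mol; the calculation in the conductor-like model of toluene gives 40.6 kcal/mol; the gap, 0.5 kcal/mol, lies inside the margin; had nothing been taken off, 0.7 kcal/mol would lie between the two.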